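Student: If a paper quotes a barrier for this rearrangement, how much does that number depend on the level at which it was obtained?

Tutor: Let us begin with the molecule itself, `CC(=O)N(C)[C:4]([CH2:5][O:6][CH:7]=[CH2:3])=[CH2:9]`. C4 carries the nitrogen of an amide group, and that nitrogen also bears a methyl group and an acetyl group. C4 is doubly bonded to the methylene end C9 and singly bonded to the methylene C5. C5 is attached to the oxygen O6, and O6 is attached to a vinyl group made of C7 and the terminal methylene C3. The amide sits on an inner atom of the reacting chain, and the two outer carbons, C3 and C9, bear only hydrogens.

Now read the product, `CC(=O)N(C)[C:4](=[CH2:5])[CH2:9][CH2:3][CH:7]=[O:6]`. C3-C9 forms. O6-C5 breaks. C7-O6 rises to a double bond, which leaves an aldehyde at the end of the chain, and C5-C4 rises to a double bond as well. C3-C7 drops to a single bond, and C4-C9 drops to a single bond. The amide nitrogen stays on C4 throughout. At the saddle point the reacting atoms form a ring of six atoms, and its shape is a boat.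

The saddle point and the minima on both sides were optimised at B3LYP-D3(BJ)/def2-SVP in the gas phase; every other level is a single point on those geometries. For the energies a convention is needed: what follows is electronic energy at B3LYP-D3(BJ)/def2-SVP in the gas phase wherever nothing else is named, with each barrier counted from the reactant at its lowest located minimum.

What does each change of level do to the barrier, and by how much? I take the levels by name, starting with the same functional and basis set without the correction term. For this one, in electronic energy in the gas phase, the change from B3LYP-D3(BJ)/def2-SVP to B3LYP/def2-SVP//B3LYP-D3(BJ)/def2-SVP raises the barrier, counted from the reactant at its lowest located minimum, by 2.9 kcal/mol. With the next level, which keeps the basis set, in electronic energy in the gas phase, the change from B3LYP-D3(BJ)/def2-SVP to PBE0-D3(BJ)/def2-SVP//B3LYP-D3(BJ)/def2-SVP raises the barrier, counted from the reactant at its lowest located minimum, by 3.2 kcal/mol. The last two levels come with other basis sets too. For one of them, in electronic energy in the gas phase, the change from B3LYP-D3(BJ)/def2-SVP to M06-2X/6-31G(d)//B3LYP-D3(BJ)/def2-SVP raises the barrier, counted from the reactant at its lowest located minimum, by 6.6 kcal/mol. For the other, in electronic energy in the gas phase, the change from B3LYP-D3(BJ)/def2-SVP to ωB97X-D/6-311+G(d,p)//B3LYP-D3(BJ)/def2-SVP raises the barrier, counted from the reactant at its lowest located minimum, by 5.4 kcal/mol.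

How high, then, are the barriers themselves? The geometry's own level yields a barrier in electronic energy above the reactant at its lowest located minimum at B3LYP-D3(BJ)/def2-SVP in the gas phase that comes to 32.2 kcal/mol. The single point that comes next in our order has a barrier in electronic energy above the reactant at its lowest located minimum at B3LYP/def2-SVP//B3LYP-D3(BJ)/def2-SVP in the gas phase that comes to 35.1 kcal/mol. Then we find a barrier in electronic energy above the reactant at its lowest located minimum at PBE0-D3(BJ)/def2-SVP//B3LYP-D3(BJ)/def2-SVP in the gas phase that comes to 35.5 kcal/mol. The fourth entry is a barrier in electronic energy above the reactant at its lowest located minimum at M06-2X/6-31G(d)//B3LYP-D3(BJ)/def2-SVP in the gas phase that comes to 38.8 kcal/mol. The series closes with a barrier in electronic energy above the reactant at its lowest located minimum at ωB97X-D/6-311+G(d,p)//B3LYP-D3(BJ)/def2-SVP in the gas phase that comes to 37.6 kcal/mol.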